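Consider the step `N#C[C:9]1=[C:5](c2ccc(Br)cc2)[C@H:1]2O[C@@H:3]1[CH:6]=[CH:8]2>>N#C[c:9]1[c:5](-c2ccc(Br)cc2)[cH:1]o[cH:3]1.[CH:8]#[CH:6]`: a cyano group sits on C9, a bromophenyl group sits on C5, and C5 and C9 share a double bond. C1 and C3 carry one hydrogen each and are bridged by an oxygen atom, with C1 bonded to C5 and C3 bonded to C9. The remaining pair, C6 and C8, shares the other double bond of the bicycle, with C8 attached to C1 and C6 attached to C3, and neither of them bears a substituent. Two bonds must break, C1-C8 and C3-C6, and C6 and C8 leave as the alkyne `C#C`. The other fragment is the furan `N#C[c:9]1[cH:3]o[cH:1][c:5]1-c1ccc(Br)cc1`, which keeps the oxygen atom and both substituents. Written with localised double bonds, the furan shows what happens to the remaining ring bonds: C1-C5 and C9-C3 each rise to a double bond, and C5-C9 drops to a single bond.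

As drawn, from left to right, this step is a retro-Diels-Alder loss of an alkyne from a 7-oxanorbornadiene to a furan.

How high is the saddle point of this step, how far apart in energy do the two sides lie, and what do these two numbers come to at levels other than the one that found the geometry? The saddle point and the minima on both sides were optimised at B3LYP-D3(BJ)/def2-SVP; each other level named here is a single point on those geometries. The level is B3LYP-D3(BJ)/def2-SVP in the gas phase and the energies are given in electronic energy, unless something else is named; a barrier is counted from the reactant at its lowest located minimum. The calculation finds a 39.8 kcal/mol barrier in electronic energy above the reactant at its lowest located minimum at B3LYP-D3(BJ)/def2-SVP in the gas phase for this step. Between reactant and products it places a 19.7 kcal/mol reaction energy in electronic energy between the separate, relaxed molecules of the two sides at B3LYP-D3(BJ)/def2-SVP in the gas phase.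

The basis set is the next thing to exchange, with the functional held as it is. One such exchange leaves the step with a 38.2 kcal/mol barrier in electronic energy above the reactant at its lowest located minimum at B3LYP-D3(BJ)/def2-TZVP//B3LYP-D3(BJ)/def2-SVP in the gas phase. The products then stand at a 15.4 kcal/mol reaction energy in electronic energy between the separate, relaxed molecules of the two sides at B3LYP-D3(BJ)/def2-TZVP//B3LYP-D3(BJ)/def2-SVP in the gas phase. Going from B3LYP-D3(BJ)/def2-SVP to B3LYP-D3(BJ)/def2-TZVP//B3LYP-D3(BJ)/def2-SVP, in electronic energy in the gas phase, lowers the barrier, counted from the reactant at its lowest located minimum, by 1.6 kcal/mol.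

A second exchange of basis set brings a 41.8 kcal/mol barrier in electronic energy above the reactant at its lowest located minimum at B3LYP-D3(BJ)/6-31G(d)//B3LYP-D3(BJ)/def2-SVP in the gas phase. For the reaction, the same single point has a 22.9 kcal/mol reaction energy in electronic energy between the separate, relaxed molecules of the two sides at B3LYP-D3(BJ)/6-31G(d)//B3LYP-D3(BJ)/def2-SVP in the gas phase. Going from B3LYP-D3(BJ)/def2-SVP to B3LYP-D3(BJ)/6-31G(d)//B3LYP-D3(BJ)/def2-SVP, in electronic energy in the gas phase, raises the barrier, counted from the reactant at its lowest located minimum, by 2.0 kcal/mol.

The name of the next level differs in one further respect, and the question stands again: what does the step cost there? The answer is a 42.2 kcal/mol barrier in electronic energy above the reactant at its lowest located minimum at B3LYP/6-31G(d)//B3LYP-D3(BJ)/def2-SVP in the gas phase. Beside it stands a 17.0 kcal/mol reaction energy in electronic energy between the separate, relaxed molecules of the two sides at B3LYP/6-31G(d)//B3LYP-D3(BJ)/def2-SVP in the gas phase. Going from B3LYP-D3(BJ)/def2-SVP to B3LYP/6-31G(d)//B3LYP-D3(BJ)/def2-SVP, in electronic energy in the gas phase, raises the barrier, counted from the reactant at its lowest located minimum, by 2.4 kcal/mol.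

Two levels with other functionals remain. How high is the saddle point with each of them? One of them yields a 45.4 kcal/mol barrier in electronic energy above the reactant at its lowest located minimum at PBE0-D3(BJ)/def2-SVP//B3LYP-D3(BJ)/def2-SVP in the gas phase. For the two sides it has a 28.8 kcal/mol reaction energy in electronic energy between the separate, relaxed molecules of the two sides at PBE0-D3(BJ)/def2-SVP//B3LYP-D3(BJ)/def2-SVP in the gas phase. Going from B3LYP-D3(BJ)/def2-SVP to PBE0-D3(BJ)/def2-SVP//B3LYP-D3(BJ)/def2-SVP, in electronic energy in the gas phase, raises the barrier, counted from the reactant at its lowest located minimum, by 5.6 kcal/mol. The other yields a 44.5 kcal/mol barrier in electronic energy above the reactant at its lowest located minimum at ωB97X-D/def2-TZVP//B3LYP-D3(BJ)/def2-SVP in the gas phase. Its counterpart for the two sides is an 18.7 kcal/mol reaction energy in electronic energy between the separate, relaxed molecules of the two sides at ωB97X-D/def2-TZVP//B3LYP-D3(BJ)/def2-SVP in the gas phase. Going from B3LYP-D3(BJ)/def2-SVP to ωB97X-D/def2-TZVP//B3LYP-D3(BJ)/def2-SVP, in electronic energy in the gas phase, raises the barrier, counted from the reactant at its lowest located minimum, by 4.7 kcal/mol.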